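How high is the barrier for `C[C@H:9](c1cccc(C(F)(F)F)c1)[OH:5].C[N:3]=[CH2:4]>>C[C:9](c1cccc(C(F)(F)F)c1)=[O:5].C[NH:3][CH3:4]`, and does that number depend on the level of theory?

Start with the bonds. Two bonds have to form, H9-C4 and H5-N3, and two have to break, H9-C9 and O5-H5. Now read the two sides atom by atom. On the left, C9 carries a methyl group, a benzene ring with a trifluoromethyl group, O5 and H9, while O5 carries H5. In the other molecule, N3 carries a methyl group and is joined by a double bond to the methylene carbon C4. On the right, C9-O5 rises to a double bond and C4-N3 drops to a single bond. N3 now holds the former H5, and C4 now holds the former H9.

The step drawn here, read from left to right, is an uncatalysed transfer of two hydrogens from an alcohol to an imine.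

The saddle point and the minima on both sides were optimised at B3LYP-D3(BJ)/def2-SVP. Every other level in this answer is a single point on those geometries. That leaves three questions for you. How high does the saddle point stand at the level of the geometry? What does each single point give for the same saddle point? And how large is the shift from one to the other?

Before any energy, the convention: here the level is B3LYP-D3(BJ)/def2-SVP in the gas phase, energies are told in electronic energy and a barrier is measured from the separated molecules, save where something else is named. The geometry's own level places the step at a barrier that comes to 15.9 kcal/mol above the separated molecules, in electronic energy at B3LYP-D3(BJ)/def2-SVP in the gas phase. The first single point gives a barrier that comes to 23.9 kcal/mol above the separated molecules, in electronic energy at B3LYP/6-31G(d)//B3LYP-D3(BJ)/def2-SVP in the gas phase. The second gives a barrier that comes to 26.5 kcal/mol above the separated molecules, in electronic energy at M06-2X/6-311+G(d,p)//B3LYP-D3(BJ)/def2-SVP in the gas phase. The third gives a barrier that comes to 24.8 kcal/mol above the separated molecules, in electronic energy at ωB97X-D/def2-TZVP//B3LYP-D3(BJ)/def2-SVP in the gas phase.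

Now compare the two ends of the path, taking the levels in the same order. The geometry's own level has a reaction energy that comes to -14.5 kcal/mol between the separate, relaxed molecules of the two sides, in electronic energy at B3LYP-D3(BJ)/def2-SVP in the gas phase. The first single point has a reaction energy that comes to -16.2 kcal/mol between the separate, relaxed molecules of the two sides, in electronic energy at B3LYP/6-31G(d)//B3LYP-D3(BJ)/def2-SVP in the gas phase. The second has a reaction energy that comes to -10.9 kcal/mol between the separate, relaxed molecules of the two sides, in electronic energy at M06-2X/6-311+G(d,p)//B3LYP-D3(BJ)/def2-SVP in the gas phase. The third has a reaction energy that comes to -13.3 kcal/mol between the separate, relaxed molecules of the two sides, in electronic energy at ωB97X-D/def2-TZVP//B3LYP-D3(BJ)/def2-SVP in the gas phase.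

Your second question comes back here, so set each barrier beside the one from the geometry's own level. For the first single point, in electronic energy in the gas phase, the change from B3LYP-D3(BJ)/def2-SVP to B3LYP/6-31G(d)//B3LYP-D3(BJ)/def2-SVP raises the barrier, counted from the separated molecules, by 8.0 kcal/mol. For the second, in electronic energy in the gas phase, the change from B3LYP-D3(BJ)/def2-SVP to M06-2X/6-311+G(d,p)//B3LYP-D3(BJ)/def2-SVP raises the barrier, counted from the separated molecules, by 10.6 kcal/mol. For the third, in electronic energy in the gas phase, the change from B3LYP-D3(BJ)/def2-SVP to ωB97X-D/def2-TZVP//B3LYP-D3(BJ)/def2-SVP raises the barrier, counted from the separated molecules, by 8.9 kcal/mol.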